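Notes to self on a pair of fragmentations. Start with the drawn structures. Hydroxy member: `[H]/[N:5]=[C:1](\C)[CH2:2][C:7](C)(O)[OH:3]`. Isopropenyl member: `[H]/[N:5]=[C:1](\C)[CH2:2][C:7](C)(C(=C)C)[OH:3]`. In both, C7 carries a methyl group, the hydroxyl oxygen O3 with H3 on it, and the methylene carbon C2. C2 is joined to the imine carbon C1, which bears a methyl group and the nitrogen N5. As drawn, N5-H3 forms, O3-H3 breaks and C7-C2 breaks, and the reacting atoms form a ring of six atoms at the transition state. The pieces that leave are the enamine `C=C(C)N` and a carbonyl compound built on C7. The one change is the fourth group on C7: a second hydroxyl group or an isopropenyl group. It sits directly on an atom that gives up a bond.

The forecaster reasoned that the barrier would depend on how well the developing carbonyl at C7 is stabilised while the bond to C2 loosens. It reasoned that an oxygen lone pair on C7 would give the strongest help of this kind. The forecaster thought the carboxylic acid product would be much better stabilised than a ketone, and it thought the reactant with two oxygens on one carbon would be comparatively unstable. The isopropenyl group was expected to help through conjugation with the new carbonyl, but the forecaster judged that help to be weaker. The forecaster therefore expected the hydroxy member to have the clearly lower barrier.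

Convention for the energies: what follows is electronic energy at ωB97M-V/def2-TZVP on geometries from B3LYP-D3(BJ)/def2-SVP in the gas phase wherever nothing else is named, with each barrier counted from the minimum at the reactant end of the path. On which member comes out below: the blind forecast that the hydroxy member would have the lower barrier holds: the barrier in electronic energy above the minimum at the reactant end of the path at ωB97M-V/def2-TZVP//B3LYP-D3(BJ)/def2-SVP in the gas phase for the isopropenyl member, 28.7 kcal/mol, is higher than that for the hydroxy member, 27.1 kcal/mol. As for the size of the separation, the blind forecast of 6.0 kcal/mol for the gap by which the hydroxy member would lie below the other, both barriers taken in electronic energy above the minimum at the reactant end of the path at ωB97M-V/def2-TZVP//B3LYP-D3(BJ)/def2-SVP in the gas phase, came out 4.4 kcal/mol too large. From one member to the other, the barrier in electronic energy above the minimum at the reactant end of the path at ωB97M-V/def2-TZVP//B3LYP-D3(BJ)/def2-SVP in the gas phase of the isopropenyl member lies 1.6 kcal/mol above that of the hydroxy member.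

Now the two transition states. A definition for these notes: by bond order is meant the Wiberg bond order in the IAO basis, at B3LYP-D3(BJ)/def2-SVP. The changed group stands on C7. The bond to ask about there is C7-C2, and the calculation finds that the share of its change in bond order that C7-C2 has made at the transition state of the hydroxy member, 41%, and that at the transition state of the isopropenyl member, 43%, are about the same. Next the transfer of H3. On the oxygen side, the share of its change in bond order that O3-H3 has made at the transition state of the hydroxy member, 79%, is larger than that at the transition state of the isopropenyl member, 69%. On the nitrogen side, the share of its change in bond order that N5-H3 has made at the transition state of the isopropenyl member, 68%, is smaller than that at the transition state of the hydroxy member, 78%. Within the hydroxy member, O3-H3 and N5-H3 are about equally far along at the transition state of the hydroxy member, and at the transition state of the hydroxy member, C7-C2 is less advanced than N5-H3. Within the isopropenyl member, at the transition state of the isopropenyl member, O3-H3 and N5-H3 are about equally far along, and at the transition state of the isopropenyl member, N5-H3 is further along than C7-C2. Averaged over the three bonds, the mean share of their change in bond order that the three forming and breaking bonds have made at the transition state of the hydroxy member, 66%, is larger than that at the transition state of the isopropenyl member, 60%. For where each step ends, the reaction energy in electronic energy between the minima at the two ends of the path at ωB97M-V/def2-TZVP//B3LYP-D3(BJ)/def2-SVP in the gas phase for the isopropenyl member, 8.2 kcal/mol, is higher than that for the hydroxy member, -5.3 kcal/mol. How does the progress of N5-H3 go with the barrier here?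

In this pair the lower barrier in electronic energy above the minimum at the reactant end of the path at ωB97M-V/def2-TZVP//B3LYP-D3(BJ)/def2-SVP in the gas phase goes with the larger share of its change in bond order that N5-H3 has made at the transition state.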